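We begin at the reactant end of the path, with every bond as drawn on the left of this scheme: `C/[N+:8]([CH2-:4])=[CH:5]/[C:2](C)=O.C/[CH:6]=[CH:9]\OC(F)(F)F>>C[N:8]1[CH2:4][C@@H:6](C)[C@@H:9](OC(F)(F)F)[C@H:5]1[C:2](C)=O`. The step drawn here, read from left to right, is a 1,3-dipolar cycloaddition of an azomethine ylide to an alkene.

Let us take the left-hand side slowly. N8 carries a methyl group and a formal positive charge. It has a double bond to C5 and a single bond to C4, the methylene end, which holds the formal negative charge. C5 bears an acetyl group through C2. In the alkene, C6 carries a methyl group and C9 a trifluoromethoxy group.

Now we read across to the right-hand side. C5-C9 forms, C4-C6 forms, and C9-C6 and C5-N8 each drop to a single bond. C2 stays on C5 with its carbonyl group, the trifluoromethoxy group stays on C9, and the methyl group stays on C6. The molecule on the right holds a five-membered ring with one nitrogen atom in it.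

One more note goes beside the drawing. The transition state in the calculation is exo, with the methyl group on the alkene as the reference group, and s-cis, with the oxygen of the carbonyl group on C5 on the same side of its bond to C5 as the double bond to N8.

We need two conventions on the board for the numbers. For the energies, what follows is electronic energy at B3LYP-D3(BJ)/def2-SVP in the gas phase, with each barrier counted from the complex of the two partners, wherever nothing else is named. For the bonds, by bond order is meant the Wiberg bond order in the IAO basis, by charge the IAO charge.

We keep our eyes on the pair C5 and C9, and on the pair C4 and C6. 24% of the way along the stretch of the path in which the bonds change, the electronic energy at B3LYP-D3(BJ)/def2-SVP in the gas phase lies 9.8 kcal/mol above the complex of the two partners; C5-C9 measures 2.69 Å (bond order 0.12), C4-C6 measures 2.40 Å (0.18).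

Where does the transition state lie? The transition state comes at 39% of the stretch of the path in which the bonds change.

How high does it stand? The calculation gives a barrier that comes to 12.0 kcal/mol in electronic energy above the complex of the two partners at B3LYP-D3(BJ)/def2-SVP in the gas phase. Right beside it we write a barrier that comes to 14.1 kcal/mol in electronic energy above the complex of the two partners at ωB97M-V/def2-TZVP//B3LYP-D3(BJ)/def2-SVP in the gas phase.

How far along are the two forming bonds at that saddle point? The two forming bonds have made 32% of their change in bond order at the transition state, on average: by that measure (under 40% early, over 60% late) it is early; where it lies on the way, in per cent of the stretch, is another measure.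

The path runs in one stage.

We turn back to the pair C5 and C9, and to the pair C4 and C6. 99% of the way along the stretch of the path in which the bonds change, the electronic energy at B3LYP-D3(BJ)/def2-SVP in the gas phase lies 25.7 kcal/mol below the complex of the two partners; C5-C9 measures 1.75 Å (bond order 0.85), C4-C6 measures 1.56 Å (0.97). The point at 99% of that stretch is not the path's end: its energy stands 10.6 kcal/mol above the minimum at the product end of the path. For the whole step we write down a reaction energy of -36.3 kcal/mol in electronic energy between the minima at the two ends of the path at B3LYP-D3(BJ)/def2-SVP in the gas phase. With the geometries unchanged, a better level, ωB97M-V/def2-TZVP, gives this step a reaction energy of -44.5 kcal/mol.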